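One molecule carries a hydroxyl group on its imine carbon, the other an amino group on its alkene carbon: `[H]/[N:9]=[CH:4]\O.C/[CH:7]=[C:3](/C)[NH2:5]>>[H]/[N:5]=[C:3](\C)[CH:7](C)[CH:4](O)[NH2:9]`. A carbon-carbon bond forms, a hydrogen-nitrogen bond forms, a hydrogen-nitrogen bond breaks, a carbon-nitrogen single bond becomes a double bond, a carbon-carbon double bond becomes a single bond and a carbon-nitrogen double bond becomes a single bond: this pattern the step shares with the other members of its class, steps that start from two molecules, all from a public data set, all recomputed alike. The class takes in which changing bonds share an atom and leaves out all else in a structure; in size the members go up to 10 non-hydrogen atoms. The one-carbon molecule is formimidic acid: C4 bears one hydrogen and the hydroxyl group and is double-bonded to N9, which carries one hydrogen of its own. The four-carbon molecule is an enamine: C3 bears a methyl group and the amino nitrogen N5, one of whose two hydrogens is H5, and C3 is double-bonded to C7, which bears one hydrogen and a methyl group. The new bond C7-C4 links the two molecules, and C3-C7 drops to a single bond. N5-H5 breaks and H5-N9 forms. C3-N5 rises to a double bond, and C4-N9 drops to a single bond. At the saddle point the reacting atoms C3, C7, C4, N9, H5 and N5 form a ring of six atoms. The product is an open chain with a new imine at C3, whose nitrogen N5 keeps one hydrogen, and a new amino group at C4, which also bears the hydroxyl group and is now bonded to C7. Counted from the separated molecules: electronic energies, gas phase, geometries from B3LYP-D3(BJ)/def2-SVP throughout. 18.7 kcal/mol at B3LYP-D3(BJ)/def2-SVP, 27.1 kcal/mol at ωB97M-V/def2-TZVP: this step's barrier moves by +8.4 kcal/mol between the two. For that change the class's median is +8.2 kcal/mol over 34 steps computed alike; eight of ten lie between +6.6 kcal/mol and +9.2 kcal/mol; this step lies inside that span. The rule to carry over to a next step of this class computed alike: barrier at B3LYP-D3(BJ)/def2-SVP plus the class's median gives the barrier at ωB97M-V/def2-TZVP, within 1.6 kcal/mol for eight of ten or more of the steps counted. For this step the sum of 18.7 kcal/mol and the median is 26.9 kcal/mol; the barrier at ωB97M-V/def2-TZVP is 27.1 kcal/mol, 0.2 kcal/mol away, within the allowance; without the median the distance is 8.4 kcal/mol. This step is itself among the 34 steps counted.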